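`N#C[C:7]([CH:4]=[CH2:6])=[CH2:5].O=[N+]([O-])[CH:2]=[CH2:1]`

Let us start with the bonds. Two new bonds are needed between the partners: C6-C1 forms and C5-C2 forms. Inside the diene `N#C[C:7]([CH:4]=[CH2:6])=[CH2:5]`, C6-C4 drops to a single bond, C7-C5 drops to a single bond, and C4-C7 rises to a double bond. In the nitroalkene `O=[N+]([O-])[CH:2]=[CH2:1]`, C1-C2 drops to a single bond. The cyano group stands on C7 and the nitro group on C2, and what we draw at the end is `N#C[C:7]1=[CH:4][CH2:6][CH2:1][C@H:2]([N+](=O)[O-])[CH2:5]1`, a ring of six carbon atoms.

At the saddle point the reacting atoms form a ring of six atoms, and the approach we have is the endo one. All structures, the saddle point and the minima on both sides, come from an optimisation at B3LYP-D3(BJ)/def2-SVP; the other two levels are single points on those structures.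

Now the questions we want to put on the board. How high is the barrier at the level that gave the structures? What do the other two levels give for it? How much energy is released on the way to the product at each of them? And by how much does each of the other levels differ in the barrier?

Before any number, the convention: what follows is electronic energy at B3LYP-D3(BJ)/def2-SVP in the gas phase wherever nothing else is named, with each barrier counted from the separated molecules.

For the climb to the saddle point the calculation finds a 9.4 kcal/mol barrier in electronic energy above the separated molecules at B3LYP-D3(BJ)/def2-SVP in the gas phase. Next on the board comes an 11.2 kcal/mol barrier in electronic energy above the separated molecules at PBE0-D3(BJ)/def2-TZVP//B3LYP-D3(BJ)/def2-SVP in the gas phase. The third entry is a 14.0 kcal/mol barrier in electronic energy above the separated molecules at ωB97X-D/def2-SVP//B3LYP-D3(BJ)/def2-SVP in the gas phase.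

We turn to the reaction energies, in the same order of levels. The ring closure comes out with a -52.3 kcal/mol reaction energy in electronic energy between the separate, relaxed molecules of the two sides at B3LYP-D3(BJ)/def2-SVP in the gas phase. Beside it we write a -55.4 kcal/mol reaction energy in electronic energy between the separate, relaxed molecules of the two sides at PBE0-D3(BJ)/def2-TZVP//B3LYP-D3(BJ)/def2-SVP in the gas phase. Then there is a -59.5 kcal/mol reaction energy in electronic energy between the separate, relaxed molecules of the two sides at ωB97X-D/def2-SVP//B3LYP-D3(BJ)/def2-SVP in the gas phase.

What remains are the shifts in the barrier. Computed on these structures, set against B3LYP-D3(BJ)/def2-SVP, PBE0-D3(BJ)/def2-TZVP//B3LYP-D3(BJ)/def2-SVP raises the barrier, counted from the separated molecules, by 1.8 kcal/mol, both in electronic energy in the gas phase. And for the other level, set against B3LYP-D3(BJ)/def2-SVP, ωB97X-D/def2-SVP//B3LYP-D3(BJ)/def2-SVP raises the barrier, counted from the separated molecules, by 4.5 kcal/mol, both in electronic energy in the gas phase.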